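`C=[C:3]([O:2][CH:9]=O)[C:5](=C)C`

On the drawing, the reacting carbon C3 carries a methylene end and the oxygen O2, and O2 carries a formyl group, whose carbon is C9. Next door, C5 carries a methyl group and a second methylene end. So the molecule is a formate ester of an enol, and C3-C5 links that enol part to a second carbon-carbon double bond.

The reaction as drawn is `C=[C:3]([O:2][CH:9]=O)[C:5](=C)C>>C=[C:5](C)[CH:9]=O.C=[C:3]=[O:2]`. Reading the two sides against each other, the formyl group ends up on C5, while C3 leaves with O2 and its methylene end as ketene. C5-C9 forms, C3-C5 breaks, C9-O2 breaks, and C3-O2 rises to a double bond. The methyl group on C5 and both methylene ends come through as drawn. One molecule goes to two. At the transition state the reacting atoms form a ring of four atoms: C3, O2, C9 and C5.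

Before any number, it pays to ask what the drawing alone suggests. From the structures one would expect a hard step. The forecaster reasoned that a four-centre loop would be costly to pass through, and it guessed a value for the barrier from that. It expected the products to lie above the reactant, with a high-energy cumulene and a simple enal in place of a conjugated enol ester. It concluded that the transition state would look like the products and would be late.

The forecaster argued that the migrating formyl group would do the chemistry. It thought C9 would be electrophilic and C5 would be the natural nucleophilic partner. It expected C5-C9 to be largely formed before C3-C5 gave way, with C9-O2 lengthening in step. The forecaster judged C3-C5 to be a strong bond that should weaken only once C5 had its new substituent. It pictured two stages through a single transition state: formyl transfer would come first, and cleavage of C3-C5 would come second.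

Three questions then stand for the path: how high is the top, where does it lie, and in what sequence do the bonds go? Now to the calculation: what follows is electronic energy at B3LYP-D3(BJ)/def2-SVP in the gas phase wherever nothing else is named, with each barrier counted from the minimum at the reactant end of the path. The bond orders are of Wiberg's kind, in the IAO basis and the charges are IAO charges.

A chemist reading this path wants three bonds in view: the new C5-C9 and the two old ones, C3-C5 and C9-O2. Look at those three in the ring near the middle of the stretch where the bonds change. 50% into the stretch of the path in which the bonds change, the electronic energy at B3LYP-D3(BJ)/def2-SVP in the gas phase stands at 74.8 kcal/mol above the minimum at the reactant end of the path; C5-C9 is 1.88 Å long (bond order 0.44), C3-C5 is 1.56 Å long (0.83), C9-O2 is 1.81 Å long (0.49).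

Where does the transition state lie? The transition state lies at 54% of the stretch of the path in which the bonds change. The climb to that saddle point comes out as a barrier of 76.2 kcal/mol in electronic energy above the minimum at the reactant end of the path at B3LYP-D3(BJ)/def2-SVP in the gas phase. Beside it stands a barrier of 80.5 kcal/mol in electronic energy above the minimum at the reactant end of the path at ωB97M-V/def2-TZVP//B3LYP-D3(BJ)/def2-SVP in the gas phase. The blind forecast of 52.0 kcal/mol for the barrier in electronic energy above the minimum at the reactant end of the path at B3LYP-D3(BJ)/def2-SVP in the gas phase lies 24.2 kcal/mol under the calculated value. Now the position of the saddle point on the path: the blind forecast that the transition state would be late does not hold: judged by how far the bond changes have come, the transition state is central.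

Go on past the saddle point. The bond to watch is C3-C5, which joins the part that leaves as ketene to the rest of the molecule. 76% into the stretch of the path in which the bonds change, the electronic energy at B3LYP-D3(BJ)/def2-SVP in the gas phase stands at 59.2 kcal/mol above the minimum at the reactant end of the path; C5-C9 is 1.57 Å long (bond order 0.89), C3-C5 is 1.83 Å long (0.43), C9-O2 is 2.17 Å long (0.09). At 76% of that stretch the path is not yet at its end: the energy there lies 40.2 kcal/mol above the minimum at the product end of the path. The step as a whole carries a reaction energy of 19.0 kcal/mol in electronic energy between the minima at the two ends of the path at B3LYP-D3(BJ)/def2-SVP in the gas phase.

Do these bonds change together or one after the other? C9-O2 reaches half of its change at 48% of the stretch of the path in which the bonds change, and C5-C9 reaches half of its change at 53% of that stretch. C3-C5 reaches half of its change at 71% of that stretch. For the bonds at the formyl carbon, along the path C9-O2 and C5-C9 change together. For the bond to oxygen and the carbon-carbon bond that breaks, along the path C9-O2 changes before C3-C5. Two comparisons remain for the ring. At the transition state, C3-C5 is less advanced than C5-C9, and at the transition state, C3-C5 is less advanced than C9-O2. Then the sequence of the two carbon-carbon bonds: the blind forecast that C5-C9 would change before C3-C5 along the path holds: along the path C3-C5 lags behind C5-C9. The forecast that the path would run in two stages does not hold: along the path the bonds change in one stage.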